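Both paths start from the same two molecules and build the same kind of ring. One partner is `CC(=O)/[CH:5]=[N+:9](/C)[O-:2]`: C5 is double-bonded to N9, N9 carries a positive formal charge and a methyl group, O2 on N9 carries a negative formal charge, and C5 bears an acetyl group and a hydrogen. The other partner is `COC(OC)[C:7]#[CH:8]`, whose triple bond joins C7, the carbon bearing the dimethoxymethyl group, to C8, the carbon bearing hydrogen. In each path C5 and O2, the two ends of the chain C5-N9-O2, each take up one carbon of the triple bond. Two new bonds form and a five-membered ring closes. C5-N9 drops to a single bond, the triple bond C7-C8 drops to a double bond, and N9 and O2 carry no formal charge in the drawn products.

The fork lies in which alkyne carbon goes to which end. The substituted carbon at oxygen path is drawn as `CC(=O)/[CH:5]=[N+:9](/C)[O-:2].COC(OC)[C:7]#[CH:8]>>COC(OC)[C:7]1=[CH:8][C@@H:5](C(C)=O)[N:9](C)[O:2]1`: C5-C8 and O2-C7 form, and the ring reads O2, N9, C5, C8, C7, with the dimethoxymethyl group on the ring carbon bonded to O2. The substituted carbon at carbon path is drawn as `CC(=O)/[CH:5]=[N+:9](/C)[O-:2].COC(OC)[C:7]#[CH:8]>>COC(OC)[C:7]1=[CH:8][O:2][N:9](C)[C@@H:5]1C(C)=O`: C5-C7 and O2-C8 form, and the ring reads O2, N9, C5, C7, C8, with that group on the ring carbon bonded to C5. Three questions are open. How far have the new bonds come at each transition state? How high is each barrier? How do the two transition states compare with each other?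

The two saddle points share one shape. Each is s-trans: the carbonyl group on C5, which takes no part in the reaction, has its oxygen on the side of its bond to C5 away from the double bond C5-N9. For the extent of bond making, bond orders are Wiberg bond orders in the IAO basis, at B3LYP-D3(BJ)/def2-SVP. Take the substituted carbon at oxygen path: C5-C8 has covered 35% of the way to its product bond order at the transition state of the substituted carbon at oxygen path, and O2-C7 has covered 30% of the way to its product bond order. Now the substituted carbon at carbon path: C5-C7 has covered 32% of the way to its product bond order at the transition state of the substituted carbon at carbon path, and O2-C8 has covered 33% of the way to its product bond order.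

The next question concerns energy, and here the level is ωB97M-V/def2-TZVP//B3LYP-D3(BJ)/def2-SVP in the gas phase, the energies are given in electronic energy and a barrier is counted from the separated molecules, unless something else is named. The two paths can now be set side by side: the barrier in electronic energy above the separated molecules at ωB97M-V/def2-TZVP//B3LYP-D3(BJ)/def2-SVP in the gas phase on the substituted carbon at carbon path, 8.7 kcal/mol, and that on the substituted carbon at oxygen path, 9.7 kcal/mol, are about the same. The gap between them is a single number: the barrier in electronic energy above the separated molecules at ωB97M-V/def2-TZVP//B3LYP-D3(BJ)/def2-SVP in the gas phase of the substituted carbon at oxygen path and that of the substituted carbon at carbon path lie 1.0 kcal/mol apart, which counts as about the same. On the choice between the two, the substituted carbon at carbon path and the substituted carbon at oxygen path lie too close to name a winner.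

What, then, separates the two transition states? Start with the overall extent of bond making: the mean share of their change in bond order that the two forming bonds have made at the transition state of the substituted carbon at carbon path, 33%, and that at the transition state of the substituted carbon at oxygen path, 32%, are about the same. Where do they stand along their paths? The transition state is early in both paths. How evenly do the two new bonds share the change? The synchronicity at the transition state of the substituted carbon at carbon path, 1.00, is larger than that at the transition state of the substituted carbon at oxygen path, 0.93. Within the path that joins C5 to C7, at the transition state of the substituted carbon at carbon path, O2-C8 and C5-C7 are about equally far along.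

The two products are isomers, differing in the ring position of the dimethoxymethyl group. Their energies relative to the starting molecules stand as follows: the reaction energy in electronic energy between the separate, relaxed molecules of the two sides at ωB97M-V/def2-TZVP//B3LYP-D3(BJ)/def2-SVP in the gas phase on the substituted carbon at carbon path, -52.5 kcal/mol, is lower than that on the substituted carbon at oxygen path, -51.4 kcal/mol. The same two saddle points also carry a pair of barriers from the method used for the geometries: the barrier in electronic energy above the separated molecules at B3LYP-D3(BJ)/def2-SVP in the gas phase on the substituted carbon at oxygen path, 6.0 kcal/mol, is higher than that on the substituted carbon at carbon path, 4.1 kcal/mol.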